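In `[CH2:8]=[C:2](C)[CH2:6][S:1][C:4]#[N:9]` the sulfur S1 sits between the cyano carbon C4 and the methylene carbon C6, and C6 is joined to C2, which carries a methyl group and a double bond to the methylene end C8. In `[CH2:6]=[C:2](C)[CH2:8][N:9]=[C:4]=[S:1]` the nitrogen N9 stands on C8, and N9, C4 and S1 form a chain joined by two double bonds. The change takes one step: the S1-C6 bond breaks and a new N9-C8 bond forms, C4-S1 and C6-C2 each rise to a double bond, N9-C4 drops from a triple to a double bond, and C2-C8 drops to a single bond. The reacting atoms form a ring of six atoms at the transition state.

The forecaster reasoned that the sulfur-carbon bond should be long, weak and easy to break. It judged that the nitrogen lone pair should reach C8 with ease. The methyl group on C2 should stabilize a partially cationic allyl unit. A barrier below that of a hydrocarbon rearrangement of the same topology was expected. For the energy of the step the forecaster argued that an isothiocyanate should be more stable than the isomeric thiocyanate. It reasoned that the cumulated carbon-nitrogen bonding should beat the triple bond plus weak carbon-sulfur bond it replaces, and that the new carbon-nitrogen bond should be stronger than the carbon-sulfur bond lost. The step was expected to run clearly downhill.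

Unless something else is named, an energy here is an electronic energy at ωB97M-V/def2-TZVP on geometries from B3LYP-D3(BJ)/def2-SVP in the gas phase, and a barrier is counted from the reactant at its lowest located minimum. The calculation assigns this saddle point a 27.4 kcal/mol barrier in electronic energy above the reactant at its lowest located minimum at ωB97M-V/def2-TZVP//B3LYP-D3(BJ)/def2-SVP in the gas phase. The blind forecast of 25.0 kcal/mol for the barrier in electronic energy above the reactant at its lowest located minimum at ωB97M-V/def2-TZVP//B3LYP-D3(BJ)/def2-SVP in the gas phase came out 2.4 kcal/mol too low. The step as a whole comes with a reaction energy in electronic energy between the separate, relaxed molecules of the two sides at ωB97M-V/def2-TZVP//B3LYP-D3(BJ)/def2-SVP in the gas phase that comes to -3.8 kcal/mol. The blind forecast of -12.0 kcal/mol for the reaction energy in electronic energy between the separate, relaxed molecules of the two sides at ωB97M-V/def2-TZVP//B3LYP-D3(BJ)/def2-SVP in the gas phase came out 8.2 kcal/mol too low.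

The same saddle point can be taken to other levels of theory. Side by side, on the geometries optimised at B3LYP-D3(BJ)/def2-SVP, the saddle point's and those of the minima on both sides, the barrier in electronic energy above the reactant at its lowest located minimum in the gas phase comes to 19.3 kcal/mol at B3LYP-D3(BJ)/def2-SVP, 25.4 kcal/mol at M06-2X/6-31G(d), 23.2 kcal/mol at PBE0-D3(BJ)/def2-TZVP, 26.4 kcal/mol at ωB97X-D/def2-SVP and 27.4 kcal/mol at ωB97M-V/def2-TZVP. Next come the shifts against the level on which the geometries were optimised. In electronic energy in the gas phase, the change from B3LYP-D3(BJ)/def2-SVP to M06-2X/6-31G(d)//B3LYP-D3(BJ)/def2-SVP raises the barrier, counted from the reactant at its lowest located minimum, by 6.1 kcal/mol, and in electronic energy in the gas phase, the change from B3LYP-D3(BJ)/def2-SVP to PBE0-D3(BJ)/def2-TZVP//B3LYP-D3(BJ)/def2-SVP raises the barrier, counted from the reactant at its lowest located minimum, by 3.9 kcal/mol. Likewise, in electronic energy in the gas phase, the change from B3LYP-D3(BJ)/def2-SVP to ωB97X-D/def2-SVP//B3LYP-D3(BJ)/def2-SVP raises the barrier, counted from the reactant at its lowest located minimum, by 7.1 kcal/mol. Last come continuum models of two solvents. For the first of them, going from the gas phase to a conductor-like polarizable continuum model of acetonitrile at B3LYP-D3(BJ)/def2-SVP, in electronic energy, moves the barrier, counted from the reactant at its lowest located minimum, by 0.6 kcal/mol, which counts as about the same, and going from the gas phase to the SMD (solvation model based on density) continuum model of acetonitrile at B3LYP-D3(BJ)/def2-SVP, in electronic energy, moves the barrier, counted from the reactant at its lowest located minimum, by 0.7 kcal/mol, which counts as about the same. For the second, going from the gas phase to a conductor-like polarizable continuum model of toluene at B3LYP-D3(BJ)/def2-SVP, in electronic energy, moves the barrier, counted from the reactant at its lowest located minimum, by 0.3 kcal/mol, which counts as about the same, and going from the gas phase to the SMD (solvation model based on density) continuum model of toluene at B3LYP-D3(BJ)/def2-SVP, in electronic energy, moves the barrier, counted from the reactant at its lowest located minimum, by 0.9 kcal/mol, which counts as about the same.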